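`[H]/N=[C:1](\N)[CH:4]=O.C[CH:5]=[CH2:2]`

Question: which bonds between C1, C2, C4 and C5 have to be made and broken in `[H]/N=[C:1](\N)[CH:4]=O.C[CH:5]=[CH2:2]>>[H]/N=[C:1](\N)[CH:5](C)[CH2:2][CH:4]=O`? The bonds that change in this step: two carbon-carbon bonds form, a carbon-carbon bond breaks and a carbon-carbon double bond becomes a single bond; the members of its class, steps that start from two molecules, drawn from a public data set and recomputed here, share this pattern. In the steps of one class the same bonds change and the same ones share an atom; the members have at most 10 non-hydrogen atoms. The first molecule, `[H]/N=[C:1](\N)[CH:4]=O`, is an amidine built on C1: this carbon has a double bond to a nitrogen bearing one hydrogen, a single bond to an amino nitrogen, and a single bond to C4. C4 is a formyl carbon, with one hydrogen and a double bond to oxygen. The second molecule, `[CH2:2]=[CH:5]C`, is propene: C2 is its methylene end, and C5 is its inner carbon, bearing the methyl group and one hydrogen. C5-C1 forms at the methyl-bearing end of the double bond, and C2-C4 forms at the methylene end. C1-C4 breaks, and C5-C2 drops to a single bond. At the saddle point the reacting atoms C1, C5, C2 and C4 form a ring of four atoms. New in the product, `[H]/N=[C:1](\N)[CH:5](C)[CH2:2][CH:4]=O`, is an open chain in which C5 and C2 stand between C1 and C4: C1 bears C5 in place of C4, C5 bears C1, the methyl group, one hydrogen and C2, and C2 is a methylene group bearing the formyl carbon C4. The two barriers are taken from the separated molecules; one level serves throughout, B3LYP-D3(BJ)/def2-SVP, for geometries and harmonic frequencies too; free energies are for ideal gases at 1 atm each, 298.15 K; in this class two molecules meet at the saddle point. A Gibbs free energy of activation adds to the electronic barrier the changes in zero-point energy, thermal enthalpy and, times minus the temperature, entropy. In free energy the barrier of this step reads 63.2 kcal/mol, in electronic energy 48.4 kcal/mol: they differ by the correction, +14.8 kcal/mol. By itself the entropy term is +14.9 kcal/mol: two molecules that moved freely are one unit at the saddle point, and that motion is now vibration. Among 186 steps of this class the correction runs from +12.2 kcal/mol to +15.2 kcal/mol in four cases of five, with +13.8 kcal/mol as its median; the step told here lies inside that range. For a further step of the class: its electronic barrier plus 13.8 kcal/mol, margin 1.6 kcal/mol: enough in at least four of five counted steps. 48.4 kcal/mol plus 13.8 kcal/mol makes 62.2 kcal/mol; computed: 63.2 kcal/mol; the gap, 1.0 kcal/mol, lies inside the margin.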